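Which bonds change in the step `O=[C:5]1[CH2:3][C@@:7](c2ccccc2)(c2ccc(Cl)cc2)[O:4]1>>O=[C:5]=[O:4].Clc1ccc([C:7](c2ccccc2)=[CH2:3])cc1`, and how high is its barrier?

Two bonds have to break, C3-C5 and C7-O4, and no bond has to be made between atoms that are unbonded in the reactant. The other two changes fall on bonds already present: C3-C7 rises to a double bond, and O4-C5 rises to a double bond. All four bonds of the ring are therefore involved.

The reactant is a four-membered lactone, and its ring runs from O4 to C5, on to C3, on to C7 and back to O4. C5 is the carbonyl carbon: it carries the exocyclic oxygen by a double bond and has single bonds to O4 and C3. C3 is the ring methylene, with two hydrogens, and stands between C5 and C7. C7 is a quaternary stereocentre: it carries a phenyl group and a para-chlorophenyl group and is bonded to C3 and O4.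

Cutting C3-C5 and C7-O4 divides the ring into two fragments of two atoms each, C5 with O4 and C3 with C7. C5 keeps O4 and the exocyclic oxygen, so it ends with two double bonds to oxygen and leaves as carbon dioxide, `O=C=O`. C3 and C7 stay joined and make the alkene `[CH2:3]=[C:7](c1ccccc1)c1ccc(Cl)cc1`, whose methylene end is C3. C3 keeps its two hydrogens, and no hydrogen moves in this step. Both aryl groups stay on C7, and the chlorine stays on its ring. One molecule thus gives two. How high the step stands is the next question, and for that the energies come from the calculation.

Energies are electronic, at B3LYP-D3(BJ)/def2-SVP; the barrier is counted from the minimum at the reactant end of the path; each number in a solvent rests on single points at the gas-phase geometries and is set against the gas phase; 0.5 kcal/mol or less counts as about the same. For this saddle point the calculation finds a barrier of 26.9 kcal/mol in the gas phase. With the conductor-like model, acetonitrile lowers the barrier by 6.8 kcal/mol; toluene lowers it by 3.5 kcal/mol. With SMD, acetonitrile lowers the barrier by 5.6 kcal/mol; toluene lowers it by 2.7 kcal/mol. Between the conductor-like model and SMD the barrier differs most for acetonitrile: by 1.2 kcal/mol, SMD's being the higher. The charges are IAO charges. The labelled atoms are O4, C5, C3 and C7, the atoms of the lactone ring as drawn: C3-C5 and C7-O4 break, C3-C7 rises to a double bond, and O4-C5 rises to a double bond. Signs aside, the labelled atoms bear 0.22 e more charge at the transition state than at the reactant end of the path. In every 100 steps computed alike whose labelled atoms bear over 0.10 e more charge, signs aside, at the transition state, acetonitrile in the conductor-like model lowers the barrier in 64, raises it in 16 and leaves it about the same in 20: this step belongs to the 64 with the lower barrier; in SMD acetonitrile lowers this step's barrier. With the geometries unchanged, a better level, ωB97M-V/def2-TZVP, gives this step a gas-phase barrier of 34.5 kcal/mol.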